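`CC(=O)[N-:7][N+:1](C)=[CH2:2].C[CH:5]=[CH2:4]>>CC(=O)[N:7]1[N:1](C)[CH2:2][CH2:4][C@H:5]1C`

`CC(=O)[N-:7][N+:1](C)=[CH2:2].O=[N+]([O-])[CH:5]=[CH2:4]>>CC(=O)[N:7]1[N:1](C)[CH2:2][CH2:4][C@H:5]1[N+](=O)[O-]`

One class holds both reactions shown: taken from left to right as drawn, either one is a 1,3-dipolar cycloaddition of an azomethine imine to an alkene.

Single change between the two: the group on C5, a methyl group in the methyl member and a nitro group in the nitro member. Everything else in the drawings is shared, atom for atom. Left-hand side, both members: two separate molecules. One is the azomethine imine, a chain of N7, N1 and C2, with a negative charge on N7, a positive charge on N1, an acetyl group on N7, a methyl group on N1, and C2 as a methylene end double-bonded to N1. The other is the alkene, with C4 as its methylene end and C5 carrying the group that varies. Right-hand side, both members: one molecule. It holds a five-membered ring. The ring atoms in order are N7, N1, C2, C4 and C5, with C5 closing back onto N7. New bonds: C2-C4 forms and N7-C5 forms. C2-N1 drops to a single bond, and C4-C5 drops to a single bond. The formal charges on N7 and N1 are gone. On the left, the varied group sits directly on C5, an atom whose bonds change. On the right, it sits on that same atom, now a ring atom bonded to N7 and C4.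

At neither level is a structure relaxed again: reactants and products stand as optimised at B3LYP-D3(BJ)/def2-SVP; neither the kind of energy nor the medium changes: each number is an electronic reaction energy in the gas phase; lower means more negative or less positive, and a lower member is named only where the two differ by more than 1.0 kcal/mol; a reaction energy is, for both members, the difference between the separate, relaxed molecules of the two sides, left-hand side subtracted from right-hand side.

Taken at M06-2X/def2-TZVP, the reaction energy is -48.7 kcal/mol in the methyl member's case and -50.2 kcal/mol in the nitro member's: a difference of 1.5 kcal/mol, and the nitro member lies lower.

At ωB97M-V/def2-TZVP the reaction energy of the methyl member is -50.9 kcal/mol and that of the nitro member -52.5 kcal/mol; the nitro member's reaction energy is the lower of the two, by 1.6 kcal/mol.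

On paper, the nitro member's reaction forwards and the methyl member's backwards add up to an exchange, whose energy is the nitro member's reaction energy less the methyl member's.

As the level changes, the methyl member's reaction energy shifts by -2.2 kcal/mol, the nitro member's by -2.3 kcal/mol; that takes the difference from -1.5 kcal/mol to -1.6 kcal/mol: a change of 0.1 kcal/mol.

The count for this class covers 113 pairs built from 146 reactions: the median shift of a reaction energy is 2.8 kcal/mol in size, the median change of a difference 0.2 kcal/mol; eight in ten differences change by 0.5 kcal/mol or less; 82 pairs can be ranked at M06-2X/def2-TZVP, and at ωB97M-V/def2-TZVP the ranking is unchanged in 76, reversed in none and lost, as too close, in 6; this pair is part of that count.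

If a further pair from the class is to be judged, estimate the difference at ωB97M-V/def2-TZVP by the one at M06-2X/def2-TZVP; eight times out of ten the two lie within 0.5 kcal/mol; in 76 of the 82 ranked pairs the lower member stays the same; the 0.2 kcal/mol of a difference compares with 2.8 kcal/mol for a reaction energy on its own: at least double; what is measured is the change of level, not the error of either level.

This pair: a change of 0.1 kcal/mol in the difference, within the 0.5 kcal/mol that covers eight pairs in ten; and the nitro member keeps the lower reaction energy from M06-2X/def2-TZVP to ωB97M-V/def2-TZVP.

How often such an estimate holds was counted on some computed cases of the class; for further cases it may hold less often.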